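A: Start at the reactant end, where every bond still stands as drawn: `O=C(O)[C:7]1([CH:3]=[C:4]=[O:2])N[NH:5]1`. C7 belongs to a three-membered ring with two nitrogen atoms, one of them N5. C7 also bears the carboxylic acid group and the chain C3, C4, O2, in which C3 is double-bonded to C4 and C4 to O2.

B: And the product end?

A: `O=C(O)[c:7]1[nH][nH:5][c:4](=[O:2])[cH:3]1`, a five-membered ring. N5 is now attached to C4 and no longer to C7. The whole change is `O=C(O)[C:7]1([CH:3]=[C:4]=[O:2])N[NH:5]1>>O=C(O)[c:7]1[nH][nH:5][c:4](=[O:2])[cH:3]1`.

B: So N5-C4 forms and N5-C7 breaks. N5 moves from one carbon to another, and the small ring opens in the same step that closes the five-membered one.

A: Yes. N5, C7, C3 and C4 are the four atoms that make the ring at the transition state. O2 lies outside that ring, attached to C4.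

B: Then my questions. Where on the path does the transition state lie? How do the two bonds at N5 stand at points along the way? How high is the climb? And is there any stop in between?

A: Two conventions to begin with. On the energies, unless something else is named, an energy here is an electronic energy at B3LYP-D3(BJ)/def2-SVP in the gas phase, and a barrier is counted from the minimum at the reactant end of the path. On the bonding, charges are IAO charges and bond orders are Wiberg bond orders in the IAO basis.

B: Fine. Take a point near the start of the stretch and look at the distance from N5 to C4 and at the ring bond from N5 to C7.

A: In the calculation, at 23% of the stretch of the path in which the bonds change the electronic energy at B3LYP-D3(BJ)/def2-SVP in the gas phase is 14.4 kcal/mol above the minimum at the reactant end of the path, with N5-C4 at 2.04 Å (bond order 0.23), N5-C7 at 1.47 Å (0.92).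

B: Now the top. Where is it?

A: On the computed path the transition state lies at 68% of the stretch of the path in which the bonds change. And judged by how far the bond changes have come, the transition state is central.

B: What do the two bonds at N5 do around there? I want a mark for each.

A: For the new bond, N5-C4 reaches half of its change at 57% of the stretch of the path in which the bonds change. For the ring bond, N5-C7 reaches half of its change at 68% of that stretch.

B: I will let those two marks stand as they are. Is there an intermediate, a place where N5 rests between the two carbons?

A: According to the calculation, the path runs in one stage.

B: Now look beyond the top. What are the same two distances there, and what is the energy?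

A: The optimised path has this: at 76% of the stretch of the path in which the bonds change the electronic energy at B3LYP-D3(BJ)/def2-SVP in the gas phase is 34.0 kcal/mol above the minimum at the reactant end of the path, with N5-C4 at 1.63 Å (bond order 0.73), N5-C7 at 1.88 Å (0.35).

B: That leaves the height of the climb itself.

A: The path's own level yields a 35.8 kcal/mol barrier in electronic energy above the minimum at the reactant end of the path at B3LYP-D3(BJ)/def2-SVP in the gas phase.

B: And is there a second level on the same geometry?

A: There is, and it comes out as a 39.5 kcal/mol barrier in electronic energy above the minimum at the reactant end of the path at ωB97M-V/def2-TZVP//B3LYP-D3(BJ)/def2-SVP in the gas phase.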